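In `O=C(C(F)(F)F)[C:7]#[N+:5][S-:9].C1CC1[C:2](C1CC1)=[O:8]>>O=C(C(F)(F)F)[C:7]1=[N:5][S:9][C:2](C2CC2)(C2CC2)[O:8]1`, two bonds have to be made: C7-O8 and S9-C2. Neither partner loses an atom, and no drawn bond is lost outright. O8-C2 drops to a single bond, while C7-N5, drawn triple on the left, stands double on the right. In the first partner, C7 carries the trifluoroacetyl group and is tied to N5, which bears the formal positive charge. S9, at the end of the chain, bears the formal negative charge. In the second partner, C2 carries two cyclopropyl groups and is tied to O8. The three-atom chain C7, N5, S9 thus meets the two-atom unit C2, O8 at both of its ends. The product holds a five-membered ring, with both cyclopropyl groups on one ring carbon and the trifluoroacetyl group on the other. The step drawn here, read from left to right, is a 1,3-dipolar cycloaddition of a nitrile sulfide to a carbonyl group.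

How high does the path climb between the separated molecules and that ring? What happens to the number quoted as the barrier when the level of theory is exchanged on unchanged structures? And where, in energy, does the path end?

In what follows, unless the sentence names something else, read every energy as electronic energy at ωB97M-V/def2-TZVP on geometries from B3LYP-D3(BJ)/def2-SVP in the gas phase and every barrier as measured from the separated molecules. The calculation finds a barrier of 7.2 kcal/mol at ωB97M-V/def2-TZVP//B3LYP-D3(BJ)/def2-SVP in the gas phase, in electronic energy, above the separated molecules.

That number is one entry in a series, since the same saddle point can be evaluated by other methods and basis sets. Level after level on the same structures (the saddle point and the minima on both sides, from B3LYP-D3(BJ)/def2-SVP), the barrier in electronic energy above the separated molecules in the gas phase reads 3.1 kcal/mol at B3LYP-D3(BJ)/def2-SVP, 5.9 kcal/mol at M06-2X/6-31G(d), 9.7 kcal/mol at M06-2X/def2-TZVP, 7.2 kcal/mol at PBE0-D3(BJ)/def2-TZVP and 7.2 kcal/mol at ωB97M-V/def2-TZVP. All of these numbers belong to one and the same saddle point. Three of them can also be read as shifts against the level that supplied the geometries. For the first of the three, going from B3LYP-D3(BJ)/def2-SVP to M06-2X/6-31G(d)//B3LYP-D3(BJ)/def2-SVP, in electronic energy in the gas phase, raises the barrier, counted from the separated molecules, by 2.8 kcal/mol. The second keeps the same functional and exchanges the basis set: going from B3LYP-D3(BJ)/def2-SVP to M06-2X/def2-TZVP//B3LYP-D3(BJ)/def2-SVP, in electronic energy in the gas phase, raises the barrier, counted from the separated molecules, by 6.6 kcal/mol. The third brings in another functional: going from B3LYP-D3(BJ)/def2-SVP to PBE0-D3(BJ)/def2-TZVP//B3LYP-D3(BJ)/def2-SVP, in electronic energy in the gas phase, raises the barrier, counted from the separated molecules, by 4.1 kcal/mol.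

The path ends at the ring, `O=C(C1=NSC(C2CC2)(C2CC2)O1)C(F)(F)F`. The step shows a -15.0 kcal/mol reaction energy at B3LYP-D3(BJ)/def2-SVP in the gas phase, in electronic energy, between the minima at the two ends of the path. The path closes with a -26.1 kcal/mol reaction energy at ωB97M-V/def2-TZVP//B3LYP-D3(BJ)/def2-SVP in the gas phase, in electronic energy, between the minima at the two ends of the path.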